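What, exactly, is there to begin with? Start at the reactant end of the path, with the drawing itself: `C[C:9](/[CH:6]=[N:4]/c1cccc([N+](=O)[O-])c1)=[N+:5]=[N-:2]>>C[c:9]1[cH:6][n:4](-c2cccc([N+](=O)[O-])c2)[n:2][n:5]1`.

The step drawn here, read from left to right, is a ring closure of an alpha-diazoimine to a 1,2,3-triazole.

What is bonded to what in the reactant, `C[C:9](/[CH:6]=[N:4]/c1cccc([N+](=O)[O-])c1)=[N+:5]=[N-:2]`? C9 carries a methyl group, and a cumulated chain runs from it through N5 to N2, with a positive formal charge on N5 and a negative one on N2. C9 is also joined to C6, which bears one hydrogen and is doubly bonded to N4. N4 carries the aryl ring, with its nitro group in the meta position. The atoms N2, N5, C9, C6 and N4 stand in one open chain, and N2 and N4 are its two ends.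

What must happen to turn this into `C[c:9]1[cH:6][n:4](-c2cccc([N+](=O)[O-])c2)[n:2][n:5]1`? That structure holds a five-membered ring with three nitrogen atoms. In it N4 is bonded to N2 and C6, and N5 to N2 and C9. The methyl group stays on C9, the aryl ring stays on N4, and C6 keeps its hydrogen. N4-N2 is the new bond. Throughout, by bond order is meant the Wiberg bond order in the IAO basis. C6-C9, N4-C6 and N5-N2 change in computed bond order, though in the product's Kekulé form N5-N2 is still drawn double while N5-C9 drops to a single bond; no bond breaks.

Can all of this be taken as one event? How many stages does the path have? The path has a single stage.

Barriers are counted from the minimum at the reactant end of the path; unless something else is named they are given in electronic energy, in the gas phase, at B3LYP-D3(BJ)/def2-SVP. How high is the climb from the reactant minimum? The calculation gives a barrier in electronic energy above the minimum at the reactant end of the path at B3LYP-D3(BJ)/def2-SVP in the gas phase that comes to 7.0 kcal/mol, and next to it a barrier in electronic energy above the minimum at the reactant end of the path at ωB97M-V/def2-TZVP//B3LYP-D3(BJ)/def2-SVP in the gas phase that comes to 9.3 kcal/mol.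

Where does the transition state lie? The transition state lies at 30% of the stretch of the path in which the bonds change, and judged by how far the bond changes have come, the transition state is early.

And how far apart do N4 and N2 stand at that place? 30% into the stretch of the path in which the bonds change, the electronic energy at B3LYP-D3(BJ)/def2-SVP in the gas phase stands at 7.0 kcal/mol above the minimum at the reactant end of the path; N4-N2 is 2.27 Å long (bond order 0.30).

At what point of the stretch has N4-N2 come to the middle of its change? N4-N2 reaches half of its change at 63% of the stretch of the path in which the bonds change.

What has become of N4-N2 further along the stretch? 97% into the stretch of the path in which the bonds change, the electronic energy at B3LYP-D3(BJ)/def2-SVP in the gas phase stands at 10.9 kcal/mol below the minimum at the reactant end of the path; N4-N2 is 1.45 Å long (bond order 1.12).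

At 97% of that stretch the path is not yet at its end: the energy there lies 8.3 kcal/mol above the minimum at the product end of the path. For the whole step the calculation finds a reaction energy in electronic energy between the minima at the two ends of the path at B3LYP-D3(BJ)/def2-SVP in the gas phase that comes to -19.2 kcal/mol.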